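`C[C@@:4]1([CH:6]=O)[CH:7]=[CH:1][CH:9]=[C:2]1C1CCCC1>>C[C:4]1=[C:2](C2CCCC2)[CH:9]=[CH:1][C@H:7]1[CH:6]=O`

`C[C@:4]1([CH:6]=O)[CH:7]=[CH:1][CH:9]=[C:2]1c1ccc([N+](=O)[O-])cc1>>C[C:4]1=[C:2](c2ccc([N+](=O)[O-])cc2)[CH:9]=[CH:1][C@@H:7]1[CH:6]=O`

Taken from left to right as drawn, the one reaction is a [1,5]-sigmatropic shift of an acyl group around a cyclopentadiene ring and so is the other.

The cyclopentyl member and the 4-nitrophenyl member share one five-membered carbon ring with a methyl group and a formyl group on it, and the drawn changes are the same in both. On the left-hand side of each reaction, C4 is a ring carbon with four carbon neighbours: the methyl carbon, the formyl carbon C6, and the ring atoms C7 and C2. The ring double bonds lie between C7 and C1 and between C9 and C2. The right-hand side has the new bond C6-C7, and the C6-C4 bond is gone. In the ring, C4-C2 rises to a double bond and C1-C9 rises to a double bond, while C7-C1 drops to a single bond and C9-C2 drops to a single bond. C7 on the right-hand side is a saturated ring carbon holding the formyl group and a hydrogen, and C4 is a double-bonded ring carbon holding the methyl group.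

The one group that is changed stands on C2: a cyclopentyl ring in the cyclopentyl member, a 4-nitrophenyl ring in the 4-nitrophenyl member. C2 is itself an atom whose bonds change, and on the left-hand side it is the direct neighbour of C4, the carbon holding C6. On the right-hand side the group stands on that same C2, with C4 between C2 and C7, the carbon holding C6.

A difference of 1.0 kcal/mol or less is too close to call; above that, the lower reaction energy is the more negative or less positive one; either member's reaction energy is a difference between the reactant and the product, each at its lowest located minimum: right-hand side less left-hand side; structures are not part of the comparison: reactants and products are those optimised at B3LYP-D3(BJ)/def2-SVP for both levels; gas phase and electronic energy are common to the four reaction energies.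

At B3LYP-D3(BJ)/def2-SVP the cyclopentyl member shows a reaction energy of 0.1 kcal/mol, the 4-nitrophenyl member one of 1.4 kcal/mol; the difference comes to 1.3 kcal/mol, and the lower value belongs to the cyclopentyl member.

Taken at ωB97M-V/def2-TZVP, the reaction energy is -0.1 kcal/mol in the cyclopentyl member's case and 0.4 kcal/mol in the 4-nitrophenyl member's; the two differ by 0.5 kcal/mol: too close to call.

Subtracting the cyclopentyl member's reaction energy from the 4-nitrophenyl member's gives the energy of a formal exchange: the 4-nitrophenyl member's reaction forwards, the cyclopentyl member's backwards.

The cyclopentyl member's reaction energy shifts by -0.2 kcal/mol between B3LYP-D3(BJ)/def2-SVP and ωB97M-V/def2-TZVP; the 4-nitrophenyl member's shifts by -1.0 kcal/mol; with its sign, the difference is +1.3 kcal/mol before and +0.5 kcal/mol after the change, 0.8 kcal/mol apart.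

For this class the count runs over 155 pairs, which draw on 129 reactions: 0.3 kcal/mol is the median size of a difference's change, 0.6 kcal/mol that of a reaction energy's shift; in eight pairs out of ten the change is 0.7 kcal/mol or less; ranking is possible at B3LYP-D3(BJ)/def2-SVP for 78 pairs: at ωB97M-V/def2-TZVP the ranking comes out the same in 60, opposite in none, too close to call in 18; this pair is part of that count.

If a further pair from the class is to be judged, take the difference as it stands at B3LYP-D3(BJ)/def2-SVP and use that value at ωB97M-V/def2-TZVP: eight pairs out of ten stay within 0.7 kcal/mol; the lower member stays the lower in 60 of 78 pairs that can be ranked; for a single reaction energy the median shift is 0.6 kcal/mol, two times the difference's 0.3 kcal/mol or more; the accuracy of either level is not what these counts test.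

Carried over unchanged, this pair's difference would be off by 0.8 kcal/mol, outside the 0.7 kcal/mol allowed; the cyclopentyl member lies lower at B3LYP-D3(BJ)/def2-SVP, while at ωB97M-V/def2-TZVP no lower member can be named.

How often such an estimate holds was counted on some computed cases of the class; for further cases it may hold less often.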